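`C[C:6](C)=[N:9][CH2:2][NH:8]C`

How does the methylamino group get from C2 to C6 in this molecule, and how high is the barrier on the way?

Let us take it slowly and start from the drawing. In the reaction `C[C:6](C)=[N:9][CH2:2][NH:8]C>>C[C:6](C)([N:9]=[CH2:2])[NH:8]C`, C6 on the left carries two methyl groups and a double bond to N9. N9 is joined by a single bond to C2, a methylene carbon. C2 also holds N8, and N8 bears one hydrogen and one methyl group. On the right, C6 has kept its two methyl groups and now holds both N9 and N8, while C2 is a methylene end with a double bond to N9.

So the methylamino group moves from one end of the chain of C2, N9 and C6 to the other. N8-C6 forms and C2-N8 breaks. C6-N9 drops to a single bond and C2-N9 rises to a double bond. At the transition state the reacting atoms N8, C2, N9 and C6 form a ring of four atoms.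

What could one say from this alone? The forecaster reasoned from the structures and nothing else. The forecaster reasoned that the ring of four atoms would force poor overlap between the lone pairs and the pi system, and that the lone pair on N8 would offset part of that cost. The forecaster expected N8 to attack C6 ahead of any loss of C2-N8, since an amine should add readily to an imine carbon. The forecaster judged C6 with its two methyl groups to be electrophilic and easy to reach. The forecaster thought that breaking C2-N8 first would give a separated amide and iminium pair of high energy. The forecaster reasoned that partial formation of N8-C6 would build negative charge on N9, and that N9 would then expel N8 from C2. The forecaster pictured an addition-like region and then a cleavage-like region under one barrier, and it concluded that the path would run in two stages. The forecaster expected the less substituted imine of the product to lie somewhat above the reactant, so it judged that the transition state would be central.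

Now to the calculation. What follows is electronic energy at B3LYP-D3(BJ)/def2-SVP in the gas phase wherever nothing else is named, with each barrier counted from the minimum at the reactant end of the path. Throughout, by bond order is meant the Wiberg bond order in the IAO basis. Two distances are worth watching on the way, N8-C6 and C2-N8, with their bond orders beside them.

Take a point on the climb, and look at how N8 stands toward C6 and toward C2. At 26% of the stretch of the path in which the bonds change the electronic energy at B3LYP-D3(BJ)/def2-SVP in the gas phase is 53.8 kcal/mol above the minimum at the reactant end of the path, with N8-C6 at 1.94 Å (bond order 0.37), C2-N8 at 1.54 Å (0.92).

The next thing to ask about is the timing. Do N8-C6 and C2-N8 change together or one after the other? N8-C6 reaches half of its change at 34% of the stretch of the path in which the bonds change. C2-N8 reaches half of its change at 68% of that stretch. On the sequence, the blind forecast that N8-C6 would change before C2-N8 along the path holds: along the path C2-N8 lags behind N8-C6. The forecast that the path would run in two stages does not hold: the path has a single stage.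

Where does the transition state lie? The transition state lies at 60% of the stretch of the path in which the bonds change. Its place on the path settles one more point: the blind forecast that the transition state would be central holds: judged by how far the bond changes have come, the transition state is central.

How high is the wall, then? The calculation arrives at a 59.1 kcal/mol barrier in electronic energy above the minimum at the reactant end of the path at B3LYP-D3(BJ)/def2-SVP in the gas phase. Beside it stands a 56.5 kcal/mol barrier in electronic energy above the minimum at the reactant end of the path at ωB97M-V/def2-TZVP//B3LYP-D3(BJ)/def2-SVP in the gas phase. The blind forecast of 40.0 kcal/mol for the barrier in electronic energy above the minimum at the reactant end of the path at B3LYP-D3(BJ)/def2-SVP in the gas phase came out 19.1 kcal/mol too low.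

Go back now to the two bonds in the ring, at the transition state. At 60% of the stretch of the path in which the bonds change the electronic energy at B3LYP-D3(BJ)/def2-SVP in the gas phase is 59.1 kcal/mol above the minimum at the reactant end of the path, with N8-C6 at 1.62 Å (bond order 0.81), C2-N8 at 1.72 Å (0.68). At 60% of that stretch the path is not yet at its end: the energy there lies 56.6 kcal/mol above the minimum at the product end of the path. The step has a 2.5 kcal/mol reaction energy in electronic energy between the minima at the two ends of the path at B3LYP-D3(BJ)/def2-SVP in the gas phase.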